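`CO[B:1](OC)[C:8](C)(C)[C:3](C(F)(F)F)=[O:6]>>CO[B:1](OC)[O:6][C:3](C(F)(F)F)=[C:8](C)C`

`CC[C:3](=[O:6])[C:8](C)(C)[B:1](OC)OC>>CC[C:3]([O:6][B:1](OC)OC)=[C:8](C)C`

The two reactions drawn here belong to one class: read from left to right, each is a 1,3-shift of boron from carbon to oxygen in an alpha-boryl ketone.

The single change between the two structures is the group on C3: the trifluoromethyl member carries a trifluoromethyl group there, the ethyl member an ethyl group. The remaining atoms are drawn alike in both. Each starting molecule is a ketone, with C3 as the carbonyl carbon, joined by a double bond to O6 and by a single bond to C8. C8 carries two methyl groups and the boron atom B1, and B1 carries two methoxy groups. In both reactions the new bond B1-O6 forms and the bond B1-C8 breaks. C3-O6 drops to a single bond, and C8-C3 rises to a double bond. The changed group stays attached to C3 throughout, and it takes part in neither boron bond. C3 itself makes no new link to another atom and loses none, yet it stands directly next to C8 and O6, the two atoms where the boron bonds change. The product of each reaction is an alkene: C8 bears its two methyl groups, C3 bears the changed group and O6, and O6 links to B1, which ends with three oxygen atoms on it, O6 and the two methoxy oxygens.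

The kind of energy and the medium stay the same throughout: electronic energy, in the gas phase; the geometries come from B3LYP-D3(BJ)/def2-SVP for both levels; a gap is called only where it is larger than 1.0 kcal/mol; both members' barriers are counted from the reactant at its lowest located minimum.

For the trifluoromethyl member the barrier at M06-2X/def2-TZVP is 32.3 kcal/mol, for the ethyl member it is 24.5 kcal/mol; between the two lies a gap of 7.8 kcal/mol, the ethyl member being the lower.

At ωB97M-V/def2-TZVP one finds a barrier of 32.1 kcal/mol for the trifluoromethyl member and of 25.2 kcal/mol for the ethyl member; between the two lies a gap of 6.9 kcal/mol, the ethyl member being the lower.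

Between M06-2X/def2-TZVP and ωB97M-V/def2-TZVP the two barriers move by -0.2 kcal/mol (the trifluoromethyl member) and +0.7 kcal/mol (the ethyl member); taken as the ethyl member's barrier less the trifluoromethyl member's, the gap is -7.8 kcal/mol at M06-2X/def2-TZVP and -6.9 kcal/mol at ωB97M-V/def2-TZVP, a move of 0.9 kcal/mol.

Taking the counted pairs of the class together, 30 pairs of 35 reactions, a single barrier moves by a median of 0.4 kcal/mol, the gap of a pair by a median of 0.4 kcal/mol, signs left aside; eight of ten gaps stay within 0.6 kcal/mol; 22 of the pairs have a gap that is called at M06-2X/def2-TZVP: at ωB97M-V/def2-TZVP the order is kept in 21 of these, turned round in none and too close to call in 1; the class's count takes in this pair too.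

For a further pair of this class, what the gap is at M06-2X/def2-TZVP serves as the estimate at ωB97M-V/def2-TZVP, and eight of ten stay within 0.6 kcal/mol of that; a barrier by itself moves by 0.4 kcal/mol in the median, no further than a gap (0.4 kcal/mol); these numbers are on the change of level alone, not on how true either level is.

For this pair the gap's move is 0.9 kcal/mol: beyond the 0.6 kcal/mol that covers eight cases of ten; the ethyl member has the lower barrier at M06-2X/def2-TZVP and at ωB97M-V/def2-TZVP alike: the order holds.

How often such an estimate holds was counted on some computed cases of the class; for further cases it may hold less often.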